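`C[C:8]([CH-:4][N+:3](c1cccnc1)=[CH2:5])=[C:2](C)[CH3:1]`

The bond to be made is H1-C5 and the bond to be broken is H1-C1, in the reaction `C[C:8]([CH-:4][N+:3](c1cccnc1)=[CH2:5])=[C:2](C)[CH3:1]>>C/[C:8](=[CH:4]/[N:3](c1cccnc1)[CH3:5])[C:2](C)=[CH2:1]`. The step drawn here, read from left to right, is a [1,6] shift of hydrogen from a methyl group, cis to the dipole on the far carbon of the vinyl group, to the methylene end of a vinyl azomethine ylide, giving an N-methyl-1-aminodiene. In the reactant, N3 carries the formal positive charge and three substituents: the methylene carbon C5, joined to it by a double bond; a pyridine ring, attached through a ring carbon meta to the ring nitrogen; and C4. C4 carries one hydrogen and the formal negative charge, and its other neighbour is C8. C8 bears a methyl group and is joined by a double bond to C2. Besides C8, C2 bears a methyl group and the methyl carbon C1, which holds H1. In the product, the former H1 stands on C5, which is now a methyl group on neutral N3, and N3-C5 drops to a single bond. C8-C4 rises to a double bond, C2-C8 drops to a single bond, and C1-C2 rises to a double bond, leaving C1 as a terminal methylene carbon. Both barriers are electronic energies in the gas phase, counted from the reactant at its lowest located minimum, on geometries from B3LYP-D3(BJ)/def2-SVP. The barrier of this step: 2.3 kcal/mol at B3LYP-D3(BJ)/def2-SVP; 5.6 kcal/mol at ωB97M-V/def2-TZVP; the move, +3.3 kcal/mol. In its class the 127 steps computed alike have a median move of +2.3 kcal/mol; between +1.2 kcal/mol and +3.3 kcal/mol fall eight of ten moves: this step lies at the upper edge of that span. On a next step computed alike the B3LYP-D3(BJ)/def2-SVP barrier and the class's median together estimate the barrier that ωB97M-V/def2-TZVP would give, allowance 1.1 kcal/mol: the sum lay that near in eight of ten or more of the steps counted. The bare distance between this step's two barriers is 3.3 kcal/mol; once the median is added the distance is 1.0 kcal/mol (the sum: 4.6 kcal/mol): within the allowance. The 127 steps counted include this step.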